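A diene folding onto itself into a small ring: that, I gather, is what the forecaster thought on seeing the structures. I start from the same drawing, `C[C:4](C)=[C:3](O)/[CH:1]=[CH:9]\O`. C4 carries two methyl groups. C3 carries a hydroxyl group. C1 has one hydrogen, and C9 has a hydrogen and a hydroxyl group. The product is `C[C:4]1(C)[C:3](O)=[CH:1][CH:9]1O`, a ring of four carbons.

I read off the changes. C4-C9 forms. C3-C4 drops to a single bond. C3-C1 rises to a double bond. C9-C1 drops to a single bond. That is the whole event as drawn.

Now the forecaster's reasoning. The forecaster reasoned that closing an open diene to a four-membered ring should cost energy. It thought that the two enol hydroxyl groups would stabilise the open diene through conjugation. The product was therefore expected to lie above the reactant. The forecaster inferred that a step of this kind should have its transition state close to the ring in character. It mistakenly pictured the two methyl groups on C4 as a help that would bring the ends toward each other, when in fact they sit on one of those ends and crowd it, and it expected this supposed help to trim the barrier without removing it. For C4-C9 at the saddle point the forecaster expected a distance between a loose contact and a finished single bond.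

I turn to the calculation, geometry first. The reacting atoms C4, C3, C1 and C9 make a ring of four at the saddle point, and the path runs in one stage. How long is the new bond there? The optimised saddle point has C4-C9 at 2.29 Å at the transition state. On this distance, the forecast of 2.15 Å for C4-C9 was 0.14 Å too short, which counts as a hit. For reference, the closed ring has C4-C9 at 1.60 Å at the product end of the path.

Next I ask what the climb costs. A convention comes with that: energies are given in electronic energy at B3LYP-D3(BJ)/def2-SVP in the gas phase, unless something else is named, and a barrier is counted from the minimum at the reactant end of the path. Across the methods, on the geometries optimised at B3LYP-D3(BJ)/def2-SVP, the saddle point's and those of the minima on both sides, the barrier in electronic energy above the minimum at the reactant end of the path in the gas phase comes to 49.2 kcal/mol at B3LYP-D3(BJ)/def2-SVP, 52.9 kcal/mol at M06-2X/def2-TZVP and 51.2 kcal/mol at ωB97M-V/def2-TZVP. The ring itself comes out with a reaction energy of 8.4 kcal/mol in electronic energy between the minima at the two ends of the path at B3LYP-D3(BJ)/def2-SVP in the gas phase. I commit to one value for the comparison, and the computed path has a barrier in electronic energy above the minimum at the reactant end of the path at B3LYP-D3(BJ)/def2-SVP in the gas phase that comes to 49.2 kcal/mol. The blind forecast of 40.0 kcal/mol for the barrier in electronic energy above the minimum at the reactant end of the path at B3LYP-D3(BJ)/def2-SVP in the gas phase was 9.2 kcal/mol too low.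

One question is left. How far have the bonds come at the top? A note on terms: the bond orders are of Wiberg's kind, in the IAO basis and the charges are IAO charges. The new bond shows a C4-C9 bond order of 0.45 at the transition state. The carbon chain shows a C3-C4 bond order of 1.28, a C3-C1 bond order of 1.45 and a C9-C1 bond order of 1.33. Counted as progress, C4-C9 stands at 46% of its change in bond order. As to where the saddle point lies along the path, the blind forecast that the transition state would be late does not hold: the transition state is central.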